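In `C[C:9]#[N+:5][O-:4]` the carbon C9 carries a methyl group and is triply bonded to N5, which bears a formal positive charge; O4, at the end of the chain, bears the negative one. In `CC(=O)/[CH:6]=[CH:3]/C(F)(F)F` the double bond C3-C6 lies between two groups: an acetyl group on C6 and a trifluoromethyl group on C3.

Which bonds must change to reach `CC(=O)[C@@H:6]1[O:4][N:5]=[C:9](C)[C@H:3]1C(F)(F)F`? C9-C3 forms and O4-C6 forms, so a ring closes. C9-N5 drops to a double bond and C3-C6 drops to a single bond. In the product the acetyl group sits on the carbon next to the ring oxygen, and the trifluoromethyl group on the carbon next to the methyl-bearing C9. At the saddle point the reacting atoms form a ring of five atoms, and the carbonyl of the acetyl group lies s-cis to the double bond C3-C6.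

Where do the geometries come from? The saddle point and the minima on both sides were optimised at B3LYP-D3(BJ)/def2-SVP in the gas phase. Every other level named below is a single point on those geometries.

How high is the barrier at the level of the geometries? One convention comes before the answer: barriers are counted from the separated molecules; unless something else is named they are given in electronic energy, in the gas phase, at B3LYP-D3(BJ)/def2-SVP. For the approach of the two molecules the calculation finds a barrier of 2.2 kcal/mol in electronic energy above the separated molecules at B3LYP-D3(BJ)/def2-SVP in the gas phase.

What does the other basis set give with the same functional? On the same geometries the result is a barrier of 1.4 kcal/mol in electronic energy above the separated molecules at B3LYP-D3(BJ)/6-31G(d)//B3LYP-D3(BJ)/def2-SVP in the gas phase.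

What comes out at the two levels with the second functional? One of them has a barrier of 5.8 kcal/mol in electronic energy above the separated molecules at M06-2X/6-31G(d)//B3LYP-D3(BJ)/def2-SVP in the gas phase. The other has a barrier of 10.2 kcal/mol in electronic energy above the separated molecules at M06-2X/def2-TZVP//B3LYP-D3(BJ)/def2-SVP in the gas phase.

And the third functional? Here the computed value is a barrier of 5.8 kcal/mol in electronic energy above the separated molecules at PBE0-D3(BJ)/def2-TZVP//B3LYP-D3(BJ)/def2-SVP in the gas phase.

How much energy does ring closure set free? At the level of the geometries the computed value is a reaction energy of -44.1 kcal/mol in electronic energy between the separate, relaxed molecules of the two sides at B3LYP-D3(BJ)/def2-SVP in the gas phase. The next level has a reaction energy of -47.1 kcal/mol in electronic energy between the separate, relaxed molecules of the two sides at B3LYP-D3(BJ)/6-31G(d)//B3LYP-D3(BJ)/def2-SVP in the gas phase. Then come a reaction energy of -53.5 kcal/mol in electronic energy between the separate, relaxed molecules of the two sides at M06-2X/6-31G(d)//B3LYP-D3(BJ)/def2-SVP in the gas phase and a reaction energy of -46.0 kcal/mol in electronic energy between the separate, relaxed molecules of the two sides at M06-2X/def2-TZVP//B3LYP-D3(BJ)/def2-SVP in the gas phase. The remaining level has a reaction energy of -46.9 kcal/mol in electronic energy between the separate, relaxed molecules of the two sides at PBE0-D3(BJ)/def2-TZVP//B3LYP-D3(BJ)/def2-SVP in the gas phase.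

How does each barrier stand against that of the geometries' own level? In electronic energy in the gas phase, the change from B3LYP-D3(BJ)/def2-SVP to B3LYP-D3(BJ)/6-31G(d)//B3LYP-D3(BJ)/def2-SVP moves the barrier, counted from the separated molecules, by 0.8 kcal/mol, which counts as about the same. In electronic energy in the gas phase, the change from B3LYP-D3(BJ)/def2-SVP to M06-2X/6-31G(d)//B3LYP-D3(BJ)/def2-SVP raises the barrier, counted from the separated molecules, by 3.6 kcal/mol. In electronic energy in the gas phase, the change from B3LYP-D3(BJ)/def2-SVP to M06-2X/def2-TZVP//B3LYP-D3(BJ)/def2-SVP raises the barrier, counted from the separated molecules, by 8.0 kcal/mol. In electronic energy in the gas phase, the change from B3LYP-D3(BJ)/def2-SVP to PBE0-D3(BJ)/def2-TZVP//B3LYP-D3(BJ)/def2-SVP raises the barrier, counted from the separated molecules, by 3.6 kcal/mol.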